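`[NH:3]([c:6]1[o:4]c(nc1-c1ccccc1)-c1c(O)cc2c(c1)cccc2)[C:2](C)=[O:1]`

An oxazole ring stands at the centre of this molecule. Its carbon between the ring nitrogen and O4 holds a naphthalene unit of two fused benzene rings, with a hydroxyl group on the naphthalene carbon next to the link. The neighbouring oxazole carbon holds a phenyl group, and C6, the carbon bonded to O4, holds the nitrogen N3 of an acetamide group: `[NH:3]([c:6]1[o:4]c(nc1-c1ccccc1)-c1c(O)cc2c(c1)cccc2)[C:2](C)=[O:1]`. The moving part is C2-N3, the bond between the carbonyl carbon and the amide nitrogen. What happens here is a turn about the carbon-nitrogen bond in an N-aryl amide. C2 bears O1 and the acetyl methyl, while N3 bears H3 and C6. The origin of both energies and geometries is the neural network potential OrbMol v2.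

The forecaster took the start for the less favoured form: with H3 on the side of O1, C6 lay beside the acetyl methyl, the cis arrangement of a secondary amide, and the oxazole with its neighbouring phenyl had to twist away from that methyl and give up conjugation with N3. The forecaster therefore judged that the turn ran downhill, with some repulsion between O1 and O4 or the phenyl side trimming the gain at the end. For the barrier, the forecaster reasoned that the overlap between the nitrogen lone pair and the carbonyl had to break. The electron-poor heteroaryl on N3 already drew on that lone pair, which left the amide resonance weaker than in an alkyl amide. Starting from the higher cis form then took some height off the climb, and losing the crowding of the start seemed to help a little further. At the saddle, the forecaster pictured N3 pyramidalising and C2-N3 losing its partial double character, stretching toward a single bond between a carbonyl carbon and a nitrogen.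

The side of O1 is held by H3 at the start and by C6 at the end. Numbers mean gas-phase electronic energy, measured from the starting form. The path crosses a saddle point 15.9 kcal/mol above the start. The path was traced from a single initial conformer. The guess of 12.5 kcal/mol for the barrier lay 3.4 kcal/mol too low. The end lies 2.1 kcal/mol above the start, which leaves 13.8 kcal/mol for the reverse step. For the end minus the start the forecast came to -3.0 kcal/mol, 5.1 kcal/mol too low. At the start C2-N3 is 1.39 Å, at the saddle point 1.47 Å, at the end 1.39 Å. The forecast of 1.44 Å for the axis at the saddle point proved 0.03 Å too short. At the start C2-O1 is 1.21 Å, at the transition state 1.19 Å, at the end 1.21 Å. At the start the sum of the three bond angles at N3 is 359°, at the saddle point about 335°, at the end 360°. The torsion O1-C2-N3-H3 reads 64° at the saddle, against about -5° at the start and about -175° at the end. The torsion angle O1-C2-N3-C6 runs from about -175° at the start to -60° in the transition structure and to about 0° at the end. At the transition state H3 and C6 straddle the carbonyl plane and lean toward O1. A turn about N3-C6 comes with the motion. The twist about N3-C6 (zero when flat) moves from about 90° through about 45° in the transition structure to about 85°. The potential stands in for ωB97M-V in def2-TZVPD. The geometries above belong to a single path. Just one of the two ways over the top was computed.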